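A forecaster working blind would have the drawn structures and the bonds that change, and would have no calculated number at all. That is where a synthetic chemist stands on being handed a scheme. The scheme here is `c1ccc(-[n:5]2[n:4][n:2][c:1](-c3ncco3)[n:7]2)cc1>>c1ccc([N-:5][N+:7]#[C:1]c2ncco2)cc1.[N:4]#[N:2]`. As drawn, from left to right, this step is a loss of dinitrogen from a 2,5-disubstituted tetrazole to a nitrile imine.

Take the left side. The five-membered ring holds one carbon and four nitrogens. C1 carries the oxazole ring, N5 carries the phenyl group, and N7 sits between C1 and N5. N2 and N4 make up the other flank of the ring, joined to each other, with N2 bound to C1 and N4 bound to N5. On the right side, N2 and N4 have left as dinitrogen. What remains is an open chain running from the phenyl group through N5 and N7 to C1 and the oxazole ring. The drawing gives N5 a formal negative charge and N7 a formal positive charge. Two ring bonds break, C1-N2 and N5-N4. In the same step C1-N7 rises to a triple bond and N4-N2 rises to a triple bond. Nothing comes in from outside, and the molecule simply splits in two.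

Three questions follow from the drawing. How high is the climb, how long are the two ring bonds at the top, and where on the path does the top sit?

The forecaster reasoned that the ring would have to give up its stabilisation before the triple bond of dinitrogen and the pi system of the nitrile imine were built. It expected the phenyl group on N5 to ease the climb by conjugation with the negative charge developing on that nitrogen, and it expected the oxazolyl group on C1 to help by conjugation with the fragment taking shape at that carbon. The forecaster judged the height of the barrier from these two opposing items. Both ring bonds should be stretched at the top of the climb by unequal amounts. The forecaster reasoned that the strong new pi bond at C1 would drive the cleavage of C1-N2. It expected N5-N4 to stretch less, because N5 would have to take on anionic character that the phenyl group could spread only in part. The forecaster judged that the transition state would be central. It pictured both ring bonds stretched and the shift of charge under way but unfinished.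

Now the calculation. Unless something else is named, an energy here is a free energy (low modes after Grimme, 1 atm) at ωB97M-V/def2-TZVP on geometries from B3LYP-D3(BJ)/def2-SVP in the gas phase, and a barrier is counted from the reactant at its lowest located minimum. The balance of the two sides is a reaction energy in free energy (low modes after Grimme, 1 atm) between the separate, relaxed molecules of the two sides at ωB97M-V/def2-TZVP//B3LYP-D3(BJ)/def2-SVP in the gas phase that comes to 7.7 kcal/mol. The climb itself is a barrier in free energy (low modes after Grimme, 1 atm) above the reactant at its lowest located minimum at ωB97M-V/def2-TZVP//B3LYP-D3(BJ)/def2-SVP in the gas phase that comes to 43.4 kcal/mol. The blind forecast of 36.0 kcal/mol for the barrier in free energy (low modes after Grimme, 1 atm) above the reactant at its lowest located minimum at ωB97M-V/def2-TZVP//B3LYP-D3(BJ)/def2-SVP in the gas phase came out 7.4 kcal/mol too low.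

Next come the ring bonds, starting at the carbon. The reactant has C1-N2 measuring 1.36 Å at the reactant end of the path. The optimised structure then has C1-N2 measuring 1.78 Å at the transition state. The forecast of 2.00 Å for C1-N2 came out 0.22 Å too long. For the nitrogen-nitrogen ring bond, the calculation has N5-N4 measuring 1.34 Å at the reactant end of the path. The optimised structure then has N5-N4 measuring 2.27 Å at the transition state. The forecast of 1.85 Å for N5-N4 came out 0.42 Å too short.

Lengths are one gauge, and a second gauge comes next. The bond orders are of Wiberg's kind, in the IAO basis and the charges are IAO charges, at B3LYP-D3(BJ)/def2-SVP. The bond order of C1-N2 at the transition state, 0.52, is larger than that of N5-N4, 0.26. On the two bonds drawn triple in the products, the calculation has a C1-N7 bond order of 1.80 at the transition state and an N4-N2 bond order of 2.57.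

That leaves the shape of the path and the place of its top. The path runs in two stages through a single transition state, with no minimum between them. On the sequence, along the path C1-N2 lags behind N5-N4. The two breaking bonds are scored with a synchronicity of 0.86 at the transition state. C1-N2 stands at 61% of its change in bond order at the transition state, and N5-N4 stands at 80% of its change in bond order. The two breaking bonds have made 70% of their change in bond order on average. The blind forecast that the transition state would be central does not hold: the saddle point is late.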